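The forecaster's first thought attaches to one drawing: `C[C@H:9](c1ccc(C(F)(F)F)cc1)/[CH:3]=[CH:8]\[CH:7]=[CH2:1]>>C/[C:9](c1ccc(C(F)(F)F)cc1)=[CH:3]/[CH:8]=[CH:7]\[CH3:1]`. As drawn, from left to right, this step is a [1,5]-sigmatropic hydrogen shift. H9 sits on C9, which also bears a methyl group and an aryl ring carrying the trifluoromethyl group. C1 is the methylene end of the diene, and the product shows it as a methyl group. As drawn, H9-C9 breaks and H9-C1 forms. C9-C3 rises to a double bond, C3-C8 drops to a single bond, C8-C7 rises to a double bond, and C7-C1 drops to a single bond.

The forecaster pictured the hydrogen crossing through a cyclic transition state that includes all of these atoms. It reasoned that the new double bond at C9 would bring the diene into conjugation with the aryl ring. The forecaster argued that this more substituted product should be the more stable side. It inferred that the transition state should also benefit a little. The trifluoromethyl group was thought to be too remote to do much to a neutral hydrogen transfer. The forecaster judged that the aryl ring should slightly weaken the breaking bond by delocalizing radical-like character. One would then expect a barrier somewhat below that of the unsubstituted parent shift.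

For the geometry, the forecaster pictured a nearly symmetric bridge. Since the product was taken to be the more stable side, the hydrogen should lie a little closer to C9 than to C1. The forecaster concluded that the transition state would be central, with both partial bonds similarly stretched.

The height of the climb is the next question. What follows is electronic energy at ωB97M-V/def2-TZVP on geometries from B3LYP-D3(BJ)/def2-SVP in the gas phase, with each barrier counted from the reactant at its lowest located minimum, wherever nothing else is named. The calculation gives a 37.8 kcal/mol barrier in electronic energy above the reactant at its lowest located minimum at ωB97M-V/def2-TZVP//B3LYP-D3(BJ)/def2-SVP in the gas phase. The blind forecast of 31.0 kcal/mol for the barrier in electronic energy above the reactant at its lowest located minimum at ωB97M-V/def2-TZVP//B3LYP-D3(BJ)/def2-SVP in the gas phase came out 6.8 kcal/mol too low. The step as a whole comes with a reaction energy of -4.9 kcal/mol in electronic energy between the reactant and the product, each at its lowest located minimum at ωB97M-V/def2-TZVP//B3LYP-D3(BJ)/def2-SVP in the gas phase.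

Now to the saddle point itself, which has a single imaginary frequency of 1527i cm-1. Of the stretching of the two forming and breaking bonds in the imaginary mode, H9-C9 makes up 52%. The bond that breaks starts with H9-C9 at 1.10 Å at the reactant end of the path, and the optimised saddle point has H9-C9 at 1.45 Å at the transition state. The forecast of 1.40 Å for H9-C9 came out 0.05 Å too short, which counts as a hit. The bond that forms ends with H9-C1 at 1.10 Å at the product end of the path, and the computed saddle point has H9-C1 at 1.45 Å at the transition state. The forecast of 1.50 Å for H9-C1 came out 0.05 Å too long, which counts as a hit.

Lengths describe only the two bonds to the hydrogen, so the carbon chain needs its own measure. Charges are IAO charges and bond orders are Wiberg bond orders in the IAO basis, at B3LYP-D3(BJ)/def2-SVP. The saddle point has a C9-C3 bond order of 1.28 at the transition state and a C8-C7 bond order of 1.40. Beside them stand a C3-C8 bond order of 1.52 and a C7-C1 bond order of 1.42. The charge on the migrating atom runs from 0.13 e on H9 at the reactant end of the path to 0.14 e on H9 at the transition state. At the receiving carbon, the charge runs from -0.28 e on C1 at the reactant end of the path to -0.34 e on C1 at the transition state.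

The migrating hydrogen remains the centre of the account. Its two partial bonds appear with an H9-C9 bond order of 0.44 and an H9-C1 bond order of 0.45. H9-C9 has covered 52% of the way to its product bond order, and H9-C1 has covered 47% of the way to its product bond order. The two forming and breaking bonds have made 49% of their change in bond order on average. The computed path adds a synchronicity of 0.95 at the transition state. The path runs in one stage. Along the path H9-C9 and H9-C1 change together. At the transition state, H9-C9 and H9-C1 are about equally far along. The blind forecast that the transition state would be central holds: the saddle point is central.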